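A chain that has to bite its own tail: that was the forecaster's first thought, and I start there too. The open molecule is `C/C=C(\C)N=C=CO`. With labels it reads `C/[CH:9]=[C:6](\C)[N:5]=[C:3]=[CH:4]O`. The chain runs C9, C6, N5, C3, C4. The hydroxyl group stands on C4. One methyl group stands on C9, another on C6. The product is `C[CH:9]1[CH:4](O)[C-:3]=[N+:5]=[C:6]1C`. I read off what must happen. C4-C9 forms. That is the one new bond, and it closes a ring of five atoms as drawn. In the drawn product C3 carries a formal negative charge and N5 a formal positive one.

Now the forecaster's line of thought. The forecaster pictured the open chain as a comfortable conjugated arrangement. It reasoned that the product would have to hold a cumulated unit around N5 inside a small ring. Such a unit should want to be linear at nitrogen, and the ring would force it to bend. The forecaster thought that the hydroxyl and methyl groups would change this only mildly. It expected the product to sit high above the reactant. The forecaster concluded that the transition state should therefore look like the product. The ring would be largely made there, and the new bond should already be rather short for a bond still in formation. For the barrier the forecaster argued that the bending and the lost conjugation would both have to be paid for. Only one sigma bond would come back in return, so the barrier should be high.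

I commit to that and go on to the calculation. Geometry comes before energy. The optimised saddle point has a C4-C9 distance of 2.11 Å at the transition state. On this length, the forecast of 1.95 Å for C4-C9 came out 0.16 Å too short. For reference, the closed ring ends with a C4-C9 distance of 1.60 Å at the product end of the path.

Next question: how far along is the bonding? A word on definitions: charges are IAO charges and bond orders are Wiberg bond orders in the IAO basis. The new contact appears as C4-C9 with a bond order of 0.46 at the transition state. Around the ring I find C6-C9 with a bond order of 1.29 and C6-N5 with a bond order of 1.41. On the other side stand N5-C3 with a bond order of 1.67 and C4-C3 with a bond order of 1.27. As a share of the journey, C4-C9 has covered 51% of the way to its product bond order. Along the path the bonds change in one stage. Where the saddle point lies: the blind forecast that the transition state would be late does not hold: the saddle point is central.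

Now the energies. The convention: barriers are counted from the minimum at the reactant end of the path; unless something else is named they are given in electronic energy, in the gas phase, at B3LYP-D3(BJ)/def2-SVP. The closed ring stands against the open chain with a reaction energy in electronic energy between the minima at the two ends of the path at B3LYP-D3(BJ)/def2-SVP in the gas phase that comes to 35.8 kcal/mol. How high is the climb? I check another functional and get a barrier in electronic energy above the minimum at the reactant end of the path at M06-2X/def2-TZVP//B3LYP-D3(BJ)/def2-SVP in the gas phase that comes to 49.5 kcal/mol. A third one yields a barrier in electronic energy above the minimum at the reactant end of the path at ωB97M-V/def2-TZVP//B3LYP-D3(BJ)/def2-SVP in the gas phase that comes to 45.3 kcal/mol. At the level of the geometry the calculation gives a barrier in electronic energy above the minimum at the reactant end of the path at B3LYP-D3(BJ)/def2-SVP in the gas phase that comes to 45.2 kcal/mol. The blind forecast of 40.0 kcal/mol for the barrier in electronic energy above the minimum at the reactant end of the path at B3LYP-D3(BJ)/def2-SVP in the gas phase came out 5.2 kcal/mol too low.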